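What do the drawn structures show? In `C=CC[N+:7](=[CH2:9])[O-:5]` the nitrogen N7 carries an allyl group, a formal positive charge, the negatively charged oxygen O5 and an unsubstituted methylene carbon C9. In `CC(=O)[C:1]#[CH:6]` the triple bond runs between C1, which bears the acetyl group, and C6, which bears only a hydrogen. In the product `C=CC[N:7]1[CH2:9][CH:6]=[C:1](C(C)=O)[O:5]1` C9-C6 forms and O5-C1 forms, so a five-membered ring closes with the acetyl group on the carbon next to the ring oxygen.

How high should the climb be? The forecaster reasoned that the ketone would make the alkyne easier to attack than a plain one. It reasoned that the small methylene end would add no cost of its own. The forecaster thought that an alkyne would react somewhat less readily than the corresponding alkene, and it expected bending of the alkyne to be paid for.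

How much energy should be set free? The forecaster argued that two new single bonds would replace two pi bonds. It expected the remaining ring double bond to gain from its neighbours, the acetyl group and the ring oxygen. The forecaster assumed that the weak bond between nitrogen and oxygen would limit the release.

A convention comes before any number: unless something else is named, an energy here is an electronic energy at ωB97M-V/def2-TZVP on geometries from B3LYP-D3(BJ)/def2-SVP in the gas phase, and a barrier is counted from the separated molecules. For this saddle point, whose reacting atoms form a ring of five, the calculation finds a 7.2 kcal/mol barrier in electronic energy above the separated molecules at ωB97M-V/def2-TZVP//B3LYP-D3(BJ)/def2-SVP in the gas phase. The blind forecast of 15.0 kcal/mol for the barrier in electronic energy above the separated molecules at ωB97M-V/def2-TZVP//B3LYP-D3(BJ)/def2-SVP in the gas phase came out 7.8 kcal/mol too high. On the energy of the ring closure as a whole, the blind forecast of -40.0 kcal/mol for the reaction energy in electronic energy between the separate, relaxed molecules of the two sides at ωB97M-V/def2-TZVP//B3LYP-D3(BJ)/def2-SVP in the gas phase came out 14.6 kcal/mol too high.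

Which other kinds of energy describe the same saddle point? With zero-point energy included there is an 8.6 kcal/mol barrier in electronic energy with zero-point energy above the separated molecules at ωB97M-V/def2-TZVP//B3LYP-D3(BJ)/def2-SVP in the gas phase. The next kind is an 8.0 kcal/mol barrier in enthalpy above the separated molecules at ωB97M-V/def2-TZVP//B3LYP-D3(BJ)/def2-SVP in the gas phase.

What is the free energy of activation? It is the gap between the saddle point and the starting molecules once thermal and entropic terms are counted at a chosen temperature and standard state, the quantity that enters a rate constant.

In its plainest form it comes out as a 21.5 kcal/mol barrier in free energy (harmonic, 1 atm) above the separated molecules at ωB97M-V/def2-TZVP//B3LYP-D3(BJ)/def2-SVP in the gas phase. Treating the low modes differently leaves a 22.0 kcal/mol barrier in free energy (low modes after Grimme, 1 atm) above the separated molecules at ωB97M-V/def2-TZVP//B3LYP-D3(BJ)/def2-SVP in the gas phase. Changing the standard state as well yields a 20.1 kcal/mol barrier in free energy (low modes after Grimme, 1 M) above the separated molecules at ωB97M-V/def2-TZVP//B3LYP-D3(BJ)/def2-SVP in the gas phase.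

What do other levels say on the same geometries? With the saddle point and the minima on both sides kept as optimised at B3LYP-D3(BJ)/def2-SVP, the barrier in electronic energy above the separated molecules in the gas phase comes to -0.4 kcal/mol at B3LYP-D3(BJ)/def2-SVP, 5.1 kcal/mol at B3LYP-D3(BJ)/def2-TZVP, 7.8 kcal/mol at M06-2X/def2-TZVP and 7.2 kcal/mol at ωB97M-V/def2-TZVP.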